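`CC(C)(C)[C:2]([CH:1]=[CH2:9])=[CH2:6].N#C[C:3]#[CH:7]>>CC(C)(C)[C:2]1=[CH:1][CH2:9][CH:7]=[C:3](C#N)[CH2:6]1`

`c1ccc([C:2]([CH:1]=[CH2:9])=[CH2:6])cc1.N#C[C:3]#[CH:7]>>N#C[C:3]1=[CH:7][CH2:9][CH:1]=[C:2](c2ccccc2)[CH2:6]1`

As drawn, from left to right, either reaction is a Diels-Alder reaction with an alkyne as the dienophile.

Common to the tert-butyl member and the phenyl member are the alkyne and the four-carbon chain of the diene. The alkyne carries a hydrogen on C7 and a cyano group on C3. The diene chain runs C6, C2, C1, C9, with double bonds C2-C6 and C9-C1 joined by the single bond C1-C2; C6 and C9 are terminal methylene carbons, and C1 bears one hydrogen. Two bonds form in each reaction, C9-C7 and C6-C3, and no bond breaks. These two bonds close a ring through C1, C2, C6, C3, C7 and C9. In the same step C9-C1 and C2-C6 each drop to a single bond, C1-C2 rises to a double bond, and the triple bond C7-C3 becomes a double bond. The one group that is changed sits on C2: a tert-butyl group in the tert-butyl member, a phenyl ring in the phenyl member. C2 forms no new bond of its own; it stands next to C6, which does. Each product is a six-membered carbocycle with ring double bonds C1-C2 and C7-C3 and methylene carbons at C6 and C9. The cyano group stays on C3, the changed group stays on C2, and C6 lies between these two ring carbons.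

The geometries come from B3LYP-D3(BJ)/def2-SVP for both levels; electronic energy and the gas phase apply to every barrier here; no lower barrier is named where the two lie within 1.0 kcal/mol; a barrier means, for both members, the height above the separated molecules. At M06-2X/def2-TZVP the barrier is 15.9 kcal/mol for the tert-butyl member and 17.9 kcal/mol for the phenyl member: the two lie 2.0 kcal/mol apart, and the tert-butyl member has the lower barrier. The tert-butyl member's barrier stands at 16.5 kcal/mol and the phenyl member's at 18.3 kcal/mol at ωB97M-V/def2-TZVP; the gap is 1.8 kcal/mol, and the lower barrier is the tert-butyl member's. The change from M06-2X/def2-TZVP to ωB97M-V/def2-TZVP moves the tert-butyl member's barrier by +0.6 kcal/mol and the phenyl member's by +0.4 kcal/mol: the gap (the phenyl member's barrier less the tert-butyl member's) goes from +2.0 kcal/mol to +1.8 kcal/mol and so moves by 0.2 kcal/mol. With 107 pairs of 150 reactions of this class counted, a gap moves by 0.2 kcal/mol in the median where a barrier moves by 0.3 kcal/mol (sizes alone), and by 0.3 kcal/mol or less in eight pairs of ten; counted over the 65 pairs whose gap is called at M06-2X/def2-TZVP: the same order at ωB97M-V/def2-TZVP in 62, the other order in none, too close to call in 3; this pair is among those counted. With a further pair of the class in view, the gap at M06-2X/def2-TZVP stands for the gap at ωB97M-V/def2-TZVP, give or take 0.3 kcal/mol in eight cases of ten; the barriers themselves move somewhat further: 0.3 kcal/mol in the median against 0.2 kcal/mol, less than twice as far; how true either level is lies outside these numbers. For this pair the gap's move is 0.2 kcal/mol: within the 0.3 kcal/mol that covers eight cases of ten; and the order stands: the lower barrier is the tert-butyl member's at M06-2X/def2-TZVP and at ωB97M-V/def2-TZVP.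

How often such an estimate holds was counted on some computed cases of the class; for further cases it may hold less often.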